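`CC(=O)[C:5]([CH:1]=[CH2:7])=[CH2:6].c1coc(C[CH:9]=[O:3])c1`

What happens to the barrier and the transition state of this ring closure when the group on C5 is changed from bromo to acetyl?

The varied group sits on C5 of the diene, acetyl in `CC(=O)[C:5]([CH:1]=[CH2:7])=[CH2:6]` and bromo in `Br[C:5]([CH:1]=[CH2:7])=[CH2:6]`. The partner in both members is the aldehyde `c1coc(C[CH:9]=[O:3])c1`, with a furylmethyl group on C9. C5 forms no new bond itself; it stands next to C6, which takes O3. Two bonds form, C7-C9 and C6-O3, and a ring of six atoms closes: `CC(=O)[C:5]([CH:1]=[CH2:7])=[CH2:6].c1coc(C[CH:9]=[O:3])c1>>CC(=O)[C:5]1=[CH:1][CH2:7][C@H:9](Cc2ccco2)[O:3][CH2:6]1`. As drawn, C1-C5 rises to a double bond, C7-C1 and C5-C6 drop to single bonds, and C9-O3 drops to a single bond.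

The forecaster reasoned that an electron-poor aldehyde carbonyl would call for an electron-rich diene with a nucleophilic C7. The forecaster expected the acetyl group to pull density out of the whole diene and weaken C7, which should raise the barrier. The forecaster thought that bromine would withdraw inductively and push lone-pair density back into the diene and would build up coefficient at C7, though that last point is probably mistaken, since a lone-pair donor on C5 builds it up at C6 instead. The forecaster concluded that the bromo member would have the lower barrier, and it guessed a figure for the gap.

The setting, unless another is named: electronic energy, ωB97M-V/def2-TZVP//B3LYP-D3(BJ)/def2-SVP, the gas phase, with a barrier measured from the separated molecules. The members are compared by their exo transition states, and the endo ones are left out. The blind forecast that the bromo member would have the lower barrier does not hold: the barrier in electronic energy above the separated molecules at ωB97M-V/def2-TZVP//B3LYP-D3(BJ)/def2-SVP in the gas phase for the bromo member, 25.5 kcal/mol, is higher than that for the acetyl member, 19.2 kcal/mol. On the size of the gap, the blind forecast of 3.0 kcal/mol for the gap by which the bromo member would lie below the other, both barriers taken in electronic energy above the separated molecules at ωB97M-V/def2-TZVP//B3LYP-D3(BJ)/def2-SVP in the gas phase, came out 9.3 kcal/mol too large. In the calculation, the barrier in electronic energy above the separated molecules at ωB97M-V/def2-TZVP//B3LYP-D3(BJ)/def2-SVP in the gas phase of the acetyl member lies 6.3 kcal/mol below that of the bromo member.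

Now the transition state of each member, one bond at a time. By bond order is meant the Wiberg bond order in the IAO basis, at B3LYP-D3(BJ)/def2-SVP. C6-O3 closes on the atom next to C5, and C7-C9 closes at the other end of the diene. In the acetyl member, C7-C9 and C6-O3 are about equally far along at the transition state of the acetyl member. Across both members, the two members are about the same in the mean share of their change in bond order that the two forming bonds have made, the share of its change in bond order that C7-C9 has made and the share of its change in bond order that C6-O3 has made, all at the transition state. How evenly do the two new bonds change? The synchronicity at the transition state of the bromo member, 0.90, is smaller than that at the transition state of the acetyl member, 0.97. On the position of the saddle point along the path, the transition state is central in both members.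

The step ends in `CC(=O)C1=CC[C@H](Cc2ccco2)OC1` for the acetyl member and in `BrC1=CC[C@@H](Cc2ccco2)OC1` for the bromo member. For that end point, the reaction energy in electronic energy between the separate, relaxed molecules of the two sides at ωB97M-V/def2-TZVP//B3LYP-D3(BJ)/def2-SVP in the gas phase for the bromo member, -30.7 kcal/mol, is higher than that for the acetyl member, -33.2 kcal/mol. At the level of the geometries, the barrier in electronic energy above the separated molecules at B3LYP-D3(BJ)/def2-SVP in the gas phase for the acetyl member, 13.8 kcal/mol, is lower than that for the bromo member, 20.1 kcal/mol.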